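`Br[C:5](=[CH2:7])[CH:6]=[O:4].C1[CH:2]=[CH:3]1>>Br[C:5]1=[CH:6][O:4][C@H:3]2C[C@H:2]2[CH2:7]1`

`CC[C:5](=[CH2:7])[CH:6]=[O:4].C1[CH:2]=[CH:3]1>>CC[C:5]1=[CH:6][O:4][C@H:3]2C[C@H:2]2[CH2:7]1`

One class holds both reactions shown: taken from left to right as drawn, either one is a hetero-Diels-Alder reaction of a heterodiene with an alkene.

The single change between the two structures is the group on C5: a bromine atom in the bromo member, an ethyl group in the ethyl member. On the left-hand side of each reaction stand two molecules: an open-chain unsaturated aldehyde, with C7 double-bonded to C5 and C6 double-bonded to O4, and cyclopropene, whose three-membered ring carries the double bond between C2 and C3. On the right-hand side stands one molecule. It has two bonds that the left-hand side lacks, C7-C2 and O4-C3, and these close a six-membered ring of C5, C6, O4, C3, C2 and C7. Each of C7-C5, C6-O4 and C2-C3 drops to a single bond, and C5-C6 rises to a double bond. On both sides the changed group sits on C5, one of the atoms whose bonds change.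

A difference of 1.0 kcal/mol or less is too close to call; above that, the lower reaction energy is the more negative or less positive one; the reaction energies compared are electronic ones, for the gas phase; the same structures, those optimised at B3LYP-D3(BJ)/def2-SVP, are used at both levels; right-hand side less left-hand side, taken between the separate, relaxed molecules of the two sides: that is either member's reaction energy.

At M06-2X/def2-TZVP, -56.7 kcal/mol is computed as the reaction energy of the bromo member, -53.0 kcal/mol as that of the ethyl member; the difference comes to 3.7 kcal/mol, and the lower value belongs to the bromo member.

The reaction energies at ωB97M-V/def2-TZVP are -56.7 kcal/mol (the bromo member) and -53.3 kcal/mol (the ethyl member): the bromo member is lower in reaction energy by 3.4 kcal/mol.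

Run the ethyl member's reaction forwards and the bromo member's backwards, on paper: the energy of that exchange is the ethyl member's reaction energy less the bromo member's.

The bromo member's reaction energy shifts by 0.0 kcal/mol between M06-2X/def2-TZVP and ωB97M-V/def2-TZVP; the ethyl member's shifts by -0.3 kcal/mol; with its sign, the difference is +3.7 kcal/mol before and +3.4 kcal/mol after the change, 0.3 kcal/mol apart.

Within the class (112 counted pairs from 141 reactions), a pair's difference changes by a median of 0.3 kcal/mol, against 0.5 kcal/mol for a reaction energy alone, both as sizes; in eight pairs out of ten the change is 0.5 kcal/mol or less; for the 85 pairs that can be ranked at M06-2X/def2-TZVP, the ranking at ωB97M-V/def2-TZVP is the same in 80, reversed in none and too close to call in 5; this pair was itself counted.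

Given a further pair from this class, the difference at M06-2X/def2-TZVP is kept as the estimate at ωB97M-V/def2-TZVP, with 0.5 kcal/mol either way covering eight cases out of ten; the lower member stays the lower in 80 of 85 pairs that can be ranked; for a single reaction energy the median shift is 0.5 kcal/mol, above the difference's 0.3 kcal/mol yet under two times that; what is measured is the change of level, not the error of either level.

This pair's own difference changes by 0.3 kcal/mol between the two settings, within the rule's 0.5 kcal/mol; the bromo member stays the lower member, at M06-2X/def2-TZVP and at ωB97M-V/def2-TZVP.

How often such an estimate holds was counted on some computed cases of the class; for further cases it may hold less often.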